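Start with the groups on the reacting atoms, and read them off the reaction as you see it drawn: `C[CH:3]=[C:9](O)O.N[NH:5][CH:7]=O>>C[C@H:3]([C:9](O)(O)[CH:7]=O)[NH:5]N`. The steps of one class all share one pattern of changing bonds between the same elements; in this step a carbon-carbon bond forms, a carbon-nitrogen bond forms, a carbon-nitrogen bond breaks and a carbon-carbon double bond becomes a single bond; the members are steps that start from two molecules, taken from a public data set and computed anew. For the class it counts which bonds change and which of them share an atom, nothing else in the molecules; no member has more than 10 non-hydrogen atoms.

What do you see in the first molecule? It is an alkene: C3 bears a methyl group and one hydrogen, and C9, at the other end of the double bond, bears two hydroxyl groups. And the second molecule? It is formylhydrazine: N5 bears one hydrogen and an amino group, and it is joined to C7, the carbon of a formyl group, which bears one hydrogen and a doubly bonded oxygen. Which bonds have to change? You can name four of them. C9-C7 forms, and C3-N5 forms. N5-C7 breaks. C9-C3 drops to a single bond. What is new in the product? The formyl group now stands on C9, which bears it beside its two hydroxyl groups and C3. The amino-bearing nitrogen N5 now stands on C3, which also bears the methyl group and one hydrogen and is a stereocentre as drawn. What shape do you get for the crossing itself? At the saddle point, the reacting atoms C3, C9, C7 and N5 form a ring of four atoms.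

Barriers from the separated molecules, in electronic energy, in the gas phase, on geometries optimised at B3LYP-D3(BJ)/def2-SVP. 52.5 kcal/mol at M06-2X/def2-TZVP, 50.8 kcal/mol at ωB97M-V/def2-TZVP: this step's barrier moves by -1.7 kcal/mol between the two. Among the 217 steps of its class computed alike the median move is -0.9 kcal/mol; between -2.0 kcal/mol and +0.2 kcal/mol lie eight of ten: this step lies inside that span. The class moves by -0.9 kcal/mol in the median, by less than its allowance; on a single step the median may help or not; the barrier at ωB97M-V/def2-TZVP of a next step computed alike is estimated by its barrier at M06-2X/def2-TZVP with the class's median added, give or take 1.1 kcal/mol: of the steps counted, eight of ten or more bear that out. Left as it stands, this step's 52.5 kcal/mol at M06-2X/def2-TZVP lies 1.7 kcal/mol from its barrier at ωB97M-V/def2-TZVP; adding the median gives 51.6 kcal/mol and leaves 0.8 kcal/mol: within the allowance. The 217 steps counted include this step.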